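Same starting structures, two ways to join them, and the opening question is plain: which end of one molecule meets which end of the other? The dipole `FC(F)[C:6]#[N+:3][S-:9]` has two ends, C6, which carries the difluoromethyl group, and S9, with N3 between them. The ketone `COC[C:4](c1ncco1)=[O:5]` offers its carbonyl group, C4 and O5, and C4 also holds a methoxymethyl group and a five-membered ring with one nitrogen and one oxygen. Two pairings can be drawn.

In the one, C4 meets the dipole carbon and O5 meets the dipole sulfur: `FC(F)[C:6]#[N+:3][S-:9].COC[C:4](c1ncco1)=[O:5]>>COC[C@:4]1(c2ncco2)[C:6](C(F)F)=[N:3][S:9][O:5]1`. The carbon to dipole carbon path: this way round is one of two ways in which these two partners could add; calculation alone does not settle which way such partners take in an experiment. As drawn, C6-C4 forms and S9-O5 forms, and the ring closes in `COC[C@@:4]1(c2ncco2)[O:5][S:9][N:3]=[C:6]1C(F)F`. In the other, C4 meets the dipole sulfur and O5 meets the dipole carbon: `FC(F)[C:6]#[N+:3][S-:9].COC[C:4](c1ncco1)=[O:5]>>COC[C@@:4]1(c2ncco2)[S:9][N:3]=[C:6](C(F)F)[O:5]1`. Here S9-C4 forms and C6-O5 forms, and the ring closes in `COC[C@:4]1(c2ncco2)[O:5][C:6](C(F)F)=[N:3][S:9]1`. Each product holds a five-membered ring with sulfur, nitrogen and oxygen in it, and the carbonyl bond between C4 and O5 drops to a single bond on either path, while the triple bond between C6 and N3 drops to a double bond. The one ring has a sulfur-oxygen bond. The other has sulfur and oxygen on the same carbon, C4.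

The drawings show only the two ends of each path. To follow the bonds in between, a yardstick is needed: by bond order is meant the Wiberg bond order in the IAO basis, at B3LYP-D3(BJ)/def2-SVP. With that fixed, how far have the two new bonds come at the transition state of the dipole carbon pairing? C6-C4 has covered 46% of the way to its product bond order at the transition state of the carbon to dipole carbon path, and S9-O5 has covered 35% of the way to its product bond order. And as a pair? The two forming bonds have made 40% of their change in bond order on average.

The same questions go to the dipole sulfur pairing. S9-C4 has covered 33% of the way to its product bond order at the transition state of the carbon to dipole sulfur path, and C6-O5 has covered 29% of the way to its product bond order. As a pair, the two forming bonds have made 31% of their change in bond order on average.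

Those shares say where each transition state stands along its path; they leave open how much energy it takes to reach it. An energy needs its terms fixed, and here they are: read every energy as electronic energy at ωB97M-V/def2-TZVP on geometries from B3LYP-D3(BJ)/def2-SVP in the gas phase unless the sentence names something else, and every barrier as measured from the separated molecules. Now the question that the fork comes down to: how high does each transition state stand, and how do the two compare? Side by side in the calculation, from the carbon to dipole sulfur path to the carbon to dipole carbon path the barrier in electronic energy above the separated molecules at ωB97M-V/def2-TZVP//B3LYP-D3(BJ)/def2-SVP in the gas phase goes up by 8.1 kcal/mol, from 3.7 kcal/mol to 11.8 kcal/mol. Which path comes out ahead among those computed? The carbon to dipole sulfur path is favoured over the carbon to dipole carbon path, of the paths computed.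

A gap in height is one thing; a sceptic still asks what else differs at the two saddle points. Where on its own path does each transition state stand? The transition state of the carbon to dipole sulfur path is early, whereas the transition state of the carbon to dipole carbon path is central. And in numbers? The mean share of their change in bond order that the two forming bonds have made at the transition state of the carbon to dipole sulfur path, 31%, is smaller than that at the transition state of the carbon to dipole carbon path, 40%. Do the two forming bonds keep pace with each other at each transition state? In the computed structures, the synchronicity at the transition state of the carbon to dipole sulfur path, 0.94, is larger than that at the transition state of the carbon to dipole carbon path, 0.86. What about the other end of each path, the two products? The reaction energy in electronic energy between the separate, relaxed molecules of the two sides at ωB97M-V/def2-TZVP//B3LYP-D3(BJ)/def2-SVP in the gas phase on the carbon to dipole carbon path, -33.8 kcal/mol, is higher than that on the carbon to dipole sulfur path, -45.2 kcal/mol. One check remains: what do the same two transition states show at the level used for the geometries? The barrier in electronic energy above the separated molecules at B3LYP-D3(BJ)/def2-SVP in the gas phase on the carbon to dipole sulfur path, 0.3 kcal/mol, is lower than that on the carbon to dipole carbon path, 8.3 kcal/mol.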